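Student: What changes in this ring, atom by atom, when it splits?

Tutor: Take the groups as drawn in `C[C@H:4]1[CH:2]=[C:5](Cl)[CH2:3][O:8][C:6]1=O>>C/[CH:4]=[CH:2]/[C:5](Cl)=[CH2:3].O=[C:6]=[O:8]`. On the left, a methyl group and one hydrogen sit on C4, chlorine sits on C5, and C3 bears two hydrogens and is bound to O8. The step drawn here, read from left to right, is a retro-hetero-Diels-Alder loss of carbon dioxide from a 3,6-dihydro-2-pyranone to a diene. The reactant is a six-membered ring of C4, C2, C5, C3, O8 and C6, in which C6 is a carbonyl carbon and C2-C5 is the carbon-carbon double bond. On the right stand two molecules: a chlorinated open-chain diene with C3 as its methylene end, and carbon dioxide, which holds C6 and O8. C4-C6 breaks, and C3-O8 breaks. In the carbon dioxide, O8-C6 rises to a double bond. In the diene, C4-C2 rises to a double bond, C5-C3 rises to a double bond, and C2-C5 drops to a single bond.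

A reaction energy is the difference between the separate, relaxed molecules of the two sides; the two levels differ in how the energy is computed, not in the structures: the geometries are those of B3LYP-D3(BJ)/def2-SVP; the energies are electronic, in the gas phase. This step's reaction energy is -1.6 kcal/mol at B3LYP-D3(BJ)/def2-SVP and -8.1 kcal/mol at B3LYP-D3(BJ)/def2-TZVP: a shift of -6.5 kcal/mol. In this class, with 492 steps counted, shifts run from -7.1 kcal/mol to -5.9 kcal/mol in eight cases of ten, with a median of -6.4 kcal/mol; among those counted, this step lies inside that span. Given a further step of the class, the estimate of the reaction energy at B3LYP-D3(BJ)/def2-TZVP is the value at B3LYP-D3(BJ)/def2-SVP less 6.4 kcal/mol, usually to within 0.7 kcal/mol (how far that span reaches from its median); the margin tells how well the one level can stand in for the other in this class, not how accurate either is. Applied to this step, the rule turns -1.6 kcal/mol into -8.0 kcal/mol (less 6.4 kcal/mol), against -8.1 kcal/mol at B3LYP-D3(BJ)/def2-TZVP; the difference, 0.1 kcal/mol, is inside the margin.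

How often such an estimate holds was counted on some computed cases of the class; for further cases it may hold less often.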